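A: Start with the drawn reactant, `Cc1cnc(N)n1N`, with labels `C[c:5]1[cH:3][n:2][c:9](N)[n:7]1N`. It is a five-membered ring. C5 carries a methyl group and sits between C3 and N7. N7 carries an amino group. C9 lies between N7 and N2 and carries the other amino group.

B: And the product?

A: `C[C:5]1=[CH:3][N:2]1/[C:9](N)=[N:7]/N`. N7-C5 breaks and C5-N2 forms. That leaves a three-membered ring of N2, C3 and C5, with the methyl group still on C5. N2 holds an open chain made of C9 and N7, each with its amino group.

B: The reacting atoms N2, C9, N7 and C5 make a ring of four in the transition state. What would one expect from the structures alone?

A: A forecaster who saw only the structures expected a strongly unfavourable step. The forecaster reasoned that the delocalisation of the five-membered ring would be given up for a small unsaturated ring. It reasoned that both costs would fall on one coordinate, so the barrier should be very high.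

B: And the place of the transition state?

A: The forecaster argued that a product lying high above the reactant should give a late, product-like transition state.

B: The sequence of the two bonds?

A: The forecaster thought that C5 could not reach N2 while still tied to N7, so the cleavage should come first. It pictured an opening of the ring and then a pinching shut, and it expected a path in two stages through the single transition state.

B: Then let us walk the path. Conventions, please.

A: On energies, unless something else is named, an energy here is an electronic energy at B3LYP-D3(BJ)/def2-SVP in the gas phase, and a barrier is counted from the minimum at the reactant end of the path. On the bonds, by bond order is meant the Wiberg bond order in the IAO basis, by charge the IAO charge.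

B: Where do the two bonds stand at the start of the stretch?

A: The calculation gives a point for that: at 1% of the stretch of the path in which the bonds change the electronic energy at B3LYP-D3(BJ)/def2-SVP in the gas phase is 20.1 kcal/mol above the minimum at the reactant end of the path, with C5-N2 at 2.31 Å (bond order 0.09), N7-C5 at 1.52 Å (1.01).

B: Next I would look near the top, at the distance between C5 and each of its two nitrogen partners.

A: There, at 75% of that stretch the energy is 98.8 kcal/mol, with C5-N2 at 2.06 Å (bond order 0.57), N7-C5 at 2.53 Å (0.14).

B: Where does the transition state lie?

A: According to the calculation, the transition state lies at 76% of the stretch of the path in which the bonds change. On its position: the blind forecast that the transition state would be late holds: judged by how far the bond changes have come, the transition state is late.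

B: Which of the two bonds has come further there?

A: The bond orders answer that: at the transition state, C5-N2 is less advanced than N7-C5. Along the whole path, N7-C5 is half changed at 36% of the stretch of the path in which the bonds change, while C5-N2 is half changed at 69% of that stretch.

B: So what of the forecast sequence?

A: On the sequence: the blind forecast that N7-C5 would change before C5-N2 along the path holds: along the path C5-N2 lags behind N7-C5.

B: And the shape of the path?

A: On that point, the forecast that the path would run in two stages does not hold: the path runs in one stage.

B: How high is the climb?

A: The path's own calculation gives a barrier of 98.8 kcal/mol in electronic energy above the minimum at the reactant end of the path at B3LYP-D3(BJ)/def2-SVP in the gas phase. A single point on the same geometries gives a barrier of 100.0 kcal/mol in electronic energy above the minimum at the reactant end of the path at ωB97M-V/def2-TZVP//B3LYP-D3(BJ)/def2-SVP in the gas phase.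

B: And the forecast height?

A: As for the height, the blind forecast of 68.0 kcal/mol for the barrier in electronic energy above the minimum at the reactant end of the path at B3LYP-D3(BJ)/def2-SVP in the gas phase came out 30.8 kcal/mol too low.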